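`O=C1[C@@H]2C[C@@H]2[O:1][CH2:6]1`

Two bonds have to break, C6-H6a and C6-H6b, and one has to form, H6a-H6b. In the reactant `O=C1[C@@H]2C[C@@H]2[O:1][CH2:6]1` both hydrogen atoms stand on the same carbon, C6, a methylene group held between the ring oxygen O1 and the carbonyl carbon. The step is therefore a loss of molecular hydrogen from a single carbon atom: `O=C1[C@@H]2C[C@@H]2[O:1][CH2:6]1>>[H][H].[O-]C1=[C:6]=[O+:1][C@H]2C[C@@H]12`. Alongside `[H][H]` it leaves `[O-]C1=[C:6]=[O+:1][C@H]2C[C@@H]12`, in which C6 carries no hydrogen and is drawn with a double bond to each of its two ring neighbours, with a positive formal charge on O1 and a negative one on the former carbonyl oxygen. The bond C6-O1 rises to a double bond in the same step. At the saddle point C6, H6a and H6b form a three-membered ring of reacting atoms, while the bond C6-O1 lies outside that ring.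

Several things are open. How high is the barrier of such a step at the level that supplied the structures? What do the other levels give when they are applied to those same structures? What does the dispersion term contribute?

An energy needs its convention: the level is B3LYP-D3(BJ)/def2-SVP in the gas phase and the energies are given in electronic energy, unless something else is named; a barrier is counted from the minimum at the reactant end of the path. For the loss of hydrogen from C6 the calculation finds a barrier in electronic energy above the minimum at the reactant end of the path at B3LYP-D3(BJ)/def2-SVP in the gas phase that comes to 88.0 kcal/mol. With the dispersion term left out, the result is a barrier in electronic energy above the minimum at the reactant end of the path at B3LYP/def2-SVP//B3LYP-D3(BJ)/def2-SVP in the gas phase that comes to 88.7 kcal/mol. The third level yields a barrier in electronic energy above the minimum at the reactant end of the path at M06-2X/def2-TZVP//B3LYP-D3(BJ)/def2-SVP in the gas phase that comes to 93.7 kcal/mol.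

The reaction energies are taken in the same order of levels. The geometry's own level gives an 82.4 kcal/mol reaction energy in electronic energy between the minima at the two ends of the path at B3LYP-D3(BJ)/def2-SVP in the gas phase. Next comes an 82.1 kcal/mol reaction energy in electronic energy between the minima at the two ends of the path at B3LYP/def2-SVP//B3LYP-D3(BJ)/def2-SVP in the gas phase. Then comes an 82.2 kcal/mol reaction energy in electronic energy between the minima at the two ends of the path at M06-2X/def2-TZVP//B3LYP-D3(BJ)/def2-SVP in the gas phase.

The shifts of the barrier come next. As for the dispersion term, at B3LYP-D3(BJ)/def2-SVP, in electronic energy, the D3(BJ) dispersion term moves the barrier, counted from the minimum at the reactant end of the path, by 0.7 kcal/mol, which counts as about the same. As for the third level, in electronic energy in the gas phase, the change from B3LYP-D3(BJ)/def2-SVP to M06-2X/def2-TZVP//B3LYP-D3(BJ)/def2-SVP raises the barrier, counted from the minimum at the reactant end of the path, by 5.7 kcal/mol.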